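The ring of atoms in which the bonds change belongs to the step `Br[c:9]1[cH:2][cH:8]o[cH:7]1.CC[CH:4]=[S:6]>>CC[C@H:4]1[C@H:7]2O[C@H:8]([CH:2]=[C:9]2Br)[S:6]1`: at the saddle point the reacting atoms form a ring of six atoms, and its shape is exo. The step drawn here, read from left to right, is a hetero-Diels-Alder reaction of a diene with a thiocarbonyl compound.

Which atoms does each molecule bring? C7, C9, C2 and C8 are carbons of the five-membered ring of `Br[c:9]1[cH:2][cH:8]o[cH:7]1`, with the bromine on C9. C4 and S6 are the carbon and the sulfur of the double bond in `CC[CH:4]=[S:6]`, with the ethyl group on C4.

Which bonds must change? Two bonds form: C7-C4 and C8-S6. C4-S6 drops to a single bond, C7-C9 and C2-C8 each drop to a single bond, and C9-C2 rises to a double bond. The ring oxygen keeps its bonds to C7 and C8, so it forms a bridge between those two carbons in `CC[C@@H]1S[C@H]2C=C(Br)[C@@H]1O2`.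

Where do the structures come from? The saddle point and the minima on both sides were optimised at B3LYP-D3(BJ)/def2-SVP. Each further level here is a single point on those structures.

How high is the barrier at the level of the structures themselves? The setting, unless another is named: electronic energy, B3LYP-D3(BJ)/def2-SVP, the gas phase, with a barrier measured from the separated molecules. The calculation finds a 4.1 kcal/mol barrier above the separated molecules, in electronic energy at B3LYP-D3(BJ)/def2-SVP in the gas phase. The two sides of the step come with a reaction energy of -15.2 kcal/mol between the separate, relaxed molecules of the two sides, in electronic energy at B3LYP-D3(BJ)/def2-SVP in the gas phase.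

What does M06-2X/6-31G(d) give for the same structures? That single point yields a 5.3 kcal/mol barrier above the separated molecules, in electronic energy at M06-2X/6-31G(d)//B3LYP-D3(BJ)/def2-SVP in the gas phase. With B3LYP-D3(BJ)/def2-SVP as the reference, M06-2X/6-31G(d)//B3LYP-D3(BJ)/def2-SVP gives a barrier, counted from the separated molecules, that is 1.2 kcal/mol higher, in electronic energy in the gas phase. For the two sides of the step, the calculation has a reaction energy of -19.2 kcal/mol between the separate, relaxed molecules of the two sides, in electronic energy at M06-2X/6-31G(d)//B3LYP-D3(BJ)/def2-SVP in the gas phase.

And what does ωB97X-D/def2-TZVP give, again as a single point on these structures? Here the calculation arrives at an 11.1 kcal/mol barrier above the separated molecules, in electronic energy at ωB97X-D/def2-TZVP//B3LYP-D3(BJ)/def2-SVP in the gas phase. With B3LYP-D3(BJ)/def2-SVP as the reference, ωB97X-D/def2-TZVP//B3LYP-D3(BJ)/def2-SVP gives a barrier, counted from the separated molecules, that is 7.0 kcal/mol higher, in electronic energy in the gas phase. The two sides of the step come with a reaction energy of -15.1 kcal/mol between the separate, relaxed molecules of the two sides, in electronic energy at ωB97X-D/def2-TZVP//B3LYP-D3(BJ)/def2-SVP in the gas phase.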